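`CC(=O)/[CH:1]=[N+:7](/C)[O-:6].C1CC1[C:5]#[CH:9]>>CC(=O)[C@@H:1]1[N:7](C)[O:6][CH:9]=[C:5]1C1CC1`

`CC/[CH:1]=[N+:7](/C)[O-:6].C1CC1[C:5]#[CH:9]>>CC[C@H:1]1[N:7](C)[O:6][CH:9]=[C:5]1C1CC1`

Read from left to right, both reactions drawn here are of one class: each is a 1,3-dipolar cycloaddition of a nitrone to an alkyne.

One group separates these two drawings: the acetyl member carries an acetyl group on C1 of the nitrone, where the ethyl member carries an ethyl group. In the acetyl member C1 is bonded to the carbonyl carbon of that group, and in the ethyl member to its methylene carbon. The rest of the nitrone is common to both: a three-atom unit of C1, N7 and O6, with a positive charge drawn on N7, a negative charge on O6, a methyl group on N7 and one hydrogen on C1. The partner is one molecule for both members, a terminal alkyne with a cyclopropyl ring on C5 and a hydrogen on C9. Two bonds form, C1-C5 and O6-C9, and no bond breaks as drawn. C1-N7 drops to a single bond, and the triple bond C5-C9 drops to a double bond. The changed group sits directly on C1, an atom that takes on one of the new bonds. The product of each member is a five-membered ring running C1, N7, O6, C9, C5, with nitrogen and oxygen now drawn neutral.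

The barriers are given in electronic energy, in the gas phase; a gap is called only where it is larger than 1.0 kcal/mol; the geometries come from B3LYP-D3(BJ)/def2-SVP for both levels; for either member a barrier is the height above the separated molecules.

At B3LYP/def2-SVP the barrier is 16.9 kcal/mol for the acetyl member and 18.9 kcal/mol for the ethyl member; between the two lies a gap of 2.0 kcal/mol, the acetyl member being the lower.

The acetyl member comes to a barrier of 8.5 kcal/mol at B3LYP-D3(BJ)/def2-SVP, the ethyl member to one of 11.3 kcal/mol: the two lie 2.8 kcal/mol apart, and the acetyl member has the lower barrier.

The acetyl member's barrier moves by -8.4 kcal/mol from B3LYP/def2-SVP to B3LYP-D3(BJ)/def2-SVP, the ethyl member's by -7.6 kcal/mol; taken as the ethyl member's barrier less the acetyl member's, the gap is +2.0 kcal/mol at B3LYP/def2-SVP and +2.8 kcal/mol at B3LYP-D3(BJ)/def2-SVP, a move of 0.8 kcal/mol.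

Among 266 counted pairs that 274 reactions of the class form, 7.4 kcal/mol is the median size of a barrier's move and 0.6 kcal/mol that of a gap's; eight of ten gaps move by 1.1 kcal/mol or less; among the 181 pairs with a called gap at B3LYP/def2-SVP the order is the same at B3LYP-D3(BJ)/def2-SVP for 157, the other way round for 2 and too close to call for 22; this pair is one of those counted.

As for a further pair of this class, the gap at B3LYP/def2-SVP stands for the gap at B3LYP-D3(BJ)/def2-SVP, give or take 1.1 kcal/mol in eight cases of ten; a single barrier is another matter: its median move, 7.4 kcal/mol, is at least twice the gap's, 0.6 kcal/mol; the 1.1 kcal/mol comes from the spread of the gaps' moves and says nothing of the error of either level.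

With 0.8 kcal/mol, the move of this pair's gap lies within the allowance of 1.1 kcal/mol; the order of the two holds, with the acetyl member the lower at B3LYP/def2-SVP as at B3LYP-D3(BJ)/def2-SVP.

How often such an estimate holds was counted on some computed cases of the class; for further cases it may hold less often.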